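I start with what is drawn. The isopropyl member comes first: `CC(C)[C:6](=[O:7])[CH:4]=[C:10]=[O:5].C1C[C:2](=[O:1])C1>>CC(C)[C:6]1=[CH:4][C:10](=[O:5])[O:1][C:2]2(CCC2)[O:7]1`. An isopropyl group sits on C6, the carbonyl carbon that bears O7. C6 is joined to C4, and C4 is joined to C10, which carries O5. The partner is `[O:1]=[C:2]1CCC1`, a four-membered ring ketone. Its carbonyl is C2 and O1. Two bonds form: O7-C2 and C10-O1. The other member carries a trifluoromethyl group on C6: `[O:5]=[C:10]=[CH:4][C:6](=[O:7])C(F)(F)F`. Nothing else differs. The varied group stands next to O7, and C10 sits two bonds from C6.

The forecaster reasoned that C10 would be strongly electrophilic and that O1 would attack it. It reasoned that a more electron-poor acylketene would make that attack easier. The forecaster thought the isopropyl group would make C10 a slightly less eager electrophile. It reasoned that the trifluoromethyl group would pull electron density through the carbonyl and make C10 markedly more electrophilic. The forecaster expected the trifluoromethyl member to have the lower barrier. It expected a moderate gap since the pull would pass through one carbonyl carbon.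

The level is ωB97M-V/def2-TZVP//B3LYP-D3(BJ)/def2-SVP in the gas phase and the energies are given in electronic energy, unless something else is named; a barrier is counted from the separated molecules. The blind forecast that the trifluoromethyl member would have the lower barrier holds: the barrier in electronic energy above the separated molecules at ωB97M-V/def2-TZVP//B3LYP-D3(BJ)/def2-SVP in the gas phase for the trifluoromethyl member, 0.5 kcal/mol, is lower than that for the isopropyl member, 2.9 kcal/mol. As for the amount, the blind forecast of 3.0 kcal/mol for the gap by which the trifluoromethyl member would lie below the other, both barriers taken in electronic energy above the separated molecules at ωB97M-V/def2-TZVP//B3LYP-D3(BJ)/def2-SVP in the gas phase, came out 0.6 kcal/mol too large, which counts as a hit. In the calculation, the barrier in electronic energy above the separated molecules at ωB97M-V/def2-TZVP//B3LYP-D3(BJ)/def2-SVP in the gas phase of the isopropyl member lies 2.4 kcal/mol above that of the trifluoromethyl member.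

I go to the saddle points now, one bond at a time. I take O7-C2 now, the bond beside the group. O7-C2 at the transition state of the trifluoromethyl member, 2.27 Å, is longer than that bond at the transition state of the isopropyl member, 2.23 Å. I want bond orders as well, and the bond orders are of Wiberg's kind, in the IAO basis, at B3LYP-D3(BJ)/def2-SVP. The share of its change in bond order that O7-C2 has made at the transition state of the trifluoromethyl member, 13%, and that at the transition state of the isopropyl member, 16%, are about the same.

Now I turn to C10-O1, the bond at the other end of the chain. C10-O1 at the transition state of the trifluoromethyl member, 1.84 Å, is shorter than that bond at the transition state of the isopropyl member, 1.94 Å. The share of its change in bond order that C10-O1 has made at the transition state of the trifluoromethyl member, 38%, is larger than that at the transition state of the isopropyl member, 31%.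

Both bonds are done. Now I look inside each member on its own. C10-O1 at the transition state of the trifluoromethyl member, 1.84 Å, is shorter than O7-C2, 2.27 Å, and C10-O1 is further along than O7-C2 at the transition state of the trifluoromethyl member. O7-C2 at the transition state of the isopropyl member, 2.23 Å, is longer than C10-O1, 1.94 Å. I place the saddle points on the path next. The transition state is early in both members.

Now I go to where the step ends. The reaction energy in electronic energy between the separate, relaxed molecules of the two sides at ωB97M-V/def2-TZVP//B3LYP-D3(BJ)/def2-SVP in the gas phase for the trifluoromethyl member, -29.1 kcal/mol, is higher than that for the isopropyl member, -30.4 kcal/mol. I check one more pair of barriers. The barrier in electronic energy above the separated molecules at B3LYP-D3(BJ)/def2-SVP in the gas phase for the trifluoromethyl member, -4.7 kcal/mol, is lower than that for the isopropyl member, -2.2 kcal/mol.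

Does the C10-O1 distance at the transition state go along with the barrier here?

In this pair the lower barrier in electronic energy above the separated molecules at ωB97M-V/def2-TZVP//B3LYP-D3(BJ)/def2-SVP in the gas phase goes with the shorter C10-O1 distance at the transition state.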